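At the reactant end of the path, before any bond has started to change, there is one molecule, `O=[C:8]1[CH2:7][CH:9]=[C:4](c2ccccc2Cl)[CH2:2][O:1]1`, and the step as drawn is `O=[C:8]1[CH2:7][CH:9]=[C:4](c2ccccc2Cl)[CH2:2][O:1]1>>O=[C:8]=[O:1].Clc1ccccc1[C:4]([CH:9]=[CH2:7])=[CH2:2]`.

The step drawn here, read from left to right, is a retro-hetero-Diels-Alder loss of carbon dioxide from a 3,6-dihydro-2-pyranone to a diene.

What is the starting molecule? Its ring has six members, five carbons and one oxygen. It is a cyclic ester: one ring carbon carries a carbonyl oxygen outside the ring and is also bonded to the ring oxygen.

How do the labels run around that ring? From O1 the path goes to C8, the carbonyl carbon, then to C7, C9, C4 and C2, and C2 closes the circuit back to O1. The one double bond within the ring joins C9 and C4.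

What sits on the reacting atoms? C7 and C2 are methylene carbons with two hydrogens each, and C9 carries one hydrogen. C8 carries the carbonyl oxygen, and O1 carries nothing beyond its two ring bonds. C4 bears the one group of any size: a phenyl ring with a chlorine on the ring carbon next to the carbon bonded to C4. C2 and C9 are the neighbours of that substituted carbon.

Which bonds break? Two bonds break, C7-C8 and C2-O1. C8 and O1 are bonded to each other, so these two breaks cut that pair out of the ring, along with the carbonyl oxygen. No new bond joins atoms that were apart in the reactant.

What becomes of the other ring bonds? O1-C8 rises to a double bond. The fragment that leaves is carbon dioxide, `O=[C:8]=[O:1]`, with C8 between two doubly bonded oxygens. C7-C9 rises to a double bond, and C4-C2 rises to a double bond. C9-C4 drops to a single bond. Each of the six ring bonds changes, then: two break and four change their order.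

What is left behind? The four remaining carbons form an open chain, C2, C4, C9, C7, and this is the diene `Clc1ccccc1[C:4]([CH:9]=[CH2:7])=[CH2:2]`. C2 and C7 are its two methylene ends. C4 is an inner carbon of the diene and keeps the chlorophenyl group, and C9 is the other inner carbon and keeps its hydrogen.

Energies are electronic, at B3LYP-D3(BJ)/def2-SVP in the gas phase, counted from the minimum at the reactant end of the path; how far a bond has come means the share made of its change in Wiberg bond order between the path's two ends.

39.8 kcal/mol is the barrier, -0.2 kcal/mol the reaction energy.

The saddle point has C7-C8 at 1.79 Å (bond order 0.60) and C2-O1 at 2.15 Å (bond order 0.30).

There the two breaking bonds have come 53% of their way on the mean; in its class, 409 steps computed alike, the median is 53% and eight of ten lie between 50% and 56%: this step lies inside that span.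

Up to a reaction energy of -0.4 kcal/mol, their median, these steps make up the half with the lower reaction energies, with saddle points at a median of 53%; the other half at 54%: within a point of each other: in this class the two halves do not part; this step is of the half with the higher reaction energies.

Three classes computed alike, in the order of their median reaction energies, each with that median and with the median of how far the bonds have come at its saddle points: 166 steps of the kind a 1,3-dipolar cycloaddition of a nitrile ylide to an alkene: -61.9 kcal/mol, 23%; 120 steps of the kind a propargyl Claisen-type [3,3]-sigmatropic rearrangement to an allene: -24.9 kcal/mol, 38%; this step's own class, 409 steps: -0.4 kcal/mol, 53%.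

Of every 100 steps of this step's class 0 have the bond in C7-C8's place further along at the saddle point, 100 the one in C2-O1's place, and in 0 the two are level or no call can be made; in this step C2-O1 is the further along.

Eight of ten or more of the steps of this step's class keep within 3 points of its median; allow for as much on a next step of the class. At the more reliable ωB97M-V/def2-TZVP the median reaction energy for the 1,3-dipolar cycloaddition of a nitrile ylide to an alkene would be about -70 kcal/mol in place of -61.9 kcal/mol.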